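`C/[N+:4]([CH2-:3])=[CH:2]/C.C[C:8]#[C:9]C(F)(F)F>>C[N:4]1[CH2:3][C:8](C)=[C:9](C(F)(F)F)[C@@H:2]1C`

`C/[N+:4]([CH2-:3])=[CH:2]/C.C[C:8]#[C:9]CO>>C[N:4]1[CH2:3][C:8](C)=[C:9](CO)[C@@H:2]1C`

One class holds both reactions shown: taken from left to right as drawn, either one is a 1,3-dipolar cycloaddition of an azomethine ylide to an alkyne.

One group separates the two reactions: where the trifluoromethyl member has a trifluoromethyl group on C9, the hydroxymethyl member has a hydroxymethyl group. The left-hand side of each reaction holds two molecules. One is the same azomethine ylide in both members: N4 bears a methyl group, a double bond to C2 and a single bond to C3, the methylene end, and N4 carries a formal positive charge and C3 a formal negative one. The other is an alkyne with a triple bond between C8 and C9, a methyl group on C8 and the varied group on C9. The right-hand side of each reaction is one molecule, a five-membered ring of N4, C3, C8, C9 and C2 with no formal charges. Two bonds are new on that side, C2-C9 and C3-C8. C2-N4 drops to a single bond, and C9-C8 drops from a triple to a double bond. The changed group sits on C9 on both sides, directly on an atom whose bonds change; on the right-hand side C9 is the ring carbon bonded to C2 and C8.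

Only the kind of energy changes; level and medium stay B3LYP-D3(BJ)/def2-SVP and the gas phase; two reaction energies within 1.0 kcal/mol of each other are too close to call; otherwise the more negative one is named as the lower; the four numbers rest on the structures optimised at B3LYP-D3(BJ)/def2-SVP, on which the harmonic frequencies are computed at the same level; one definition serves both members: right-hand side less left-hand side, taken between the separate, relaxed molecules of the two sides; a molecule's zero-point-corrected energy takes in, beside the electronic energy, the energy that its harmonic vibrations keep at absolute zero.

The reaction energies in electronic energy are -88.0 kcal/mol (the trifluoromethyl member) and -83.6 kcal/mol (the hydroxymethyl member); the trifluoromethyl member's reaction energy is the lower of the two, by 4.4 kcal/mol.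

For the reaction energy in the zero-point-corrected energy the calculation returns -82.6 kcal/mol for the trifluoromethyl member and -78.1 kcal/mol for the hydroxymethyl member, so that the trifluoromethyl member lies 4.5 kcal/mol lower.

Run the hydroxymethyl member's reaction forwards and the trifluoromethyl member's backwards, on paper: the energy of that exchange is the hydroxymethyl member's reaction energy less the trifluoromethyl member's.

From electronic energy to the zero-point-corrected energy, +5.4 kcal/mol is the shift of the trifluoromethyl member's reaction energy and +5.5 kcal/mol that of the hydroxymethyl member's: the difference goes from +4.4 kcal/mol to +4.5 kcal/mol, a change of 0.1 kcal/mol.

The count for this class covers 545 pairs built from 374 reactions: a pair's difference changes by a median of 0.3 kcal/mol, against 4.8 kcal/mol for a reaction energy alone, both as sizes; in eight pairs out of ten the change is 0.7 kcal/mol or less; of 468 pairs with a lower member in electronic energy, that member is still the lower in the zero-point-corrected energy in 458, the other one in none, and the call is too close in 10; that count includes this pair.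

In the case of one more pair from this class, the difference in electronic energy is kept as the estimate in the zero-point-corrected energy, with 0.7 kcal/mol either way covering eight cases out of ten; the ranking is kept in 458 of 468 ranked pairs; single reaction energies are shifted at least twice as much, 4.8 kcal/mol against 0.3 kcal/mol in the median; what is measured is the change of the kind of energy, not the error of the harmonic treatment.

For this pair the rule is off by 0.1 kcal/mol, a miss within the 0.7 kcal/mol that covers eight pairs in ten; the ranking is the same both times: the trifluoromethyl member lies lower in electronic energy and in the zero-point-corrected energy.

How often such an estimate holds was counted on some computed cases of the class; for further cases it may hold less often.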